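On seeing `C1CC(/[CH:9]=[S+:2]/[O-:4])C1.FC(F)(F)[C:8]#[CH:6]>>FC(F)(F)[C:8]1=[CH:6][O:4][S:2][C@H:9]1C1CCC1`, the forecaster thought that the carbon-sulfur-oxygen unit would be the dipole, with C9 and O4 as its ends.

The step drawn here, read from left to right, is a 1,3-dipolar cycloaddition of a sulfine (a thiocarbonyl oxide) to an alkyne.

Partner A is `[O-:4]/[S+:2]=[CH:9]/C1CCC1`, which bears S2, O4 and C9, and partner B is `[CH:6]#[C:8]C(F)(F)F`, which bears C6 and C8. C9 carries the cyclobutyl group and is double-bonded to S2, which also bears O4. C8 carries the trifluoromethyl group and is triple-bonded to C6. In the product C9-C8 and O4-C6 are new bonds, C9-S2 drops to a single bond, C8-C6 drops to a double bond, and a five-membered ring of C9, S2, O4, C6 and C8 stands closed.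

How long should the new bonds be at the transition state? The forecaster reasoned that the trifluoromethyl group on C8 would make the triple bond a good acceptor. It expected the carbon end of the dipole to attack C8 and the oxygen end to close onto C6. C9-C8 should then be the more advanced of the two, with O4-C6 the longer. The forecaster also argued that the cyclobutyl group and the trifluoromethyl group would keep C9-C8 from becoming very short.

How high should the barrier be? A sulfine should be a fairly reactive dipole, and the alkyne should be a willing partner. The forecaster reasoned that the stiffness of an alkyne and the freedom lost on pairing would add to the cost in free energy.

Where on the path should the transition state sit? The forecaster expected a strongly exergonic step. It reasoned that the forming bonds would still be long and the alkyne only partly bent. It concluded that the transition state would be central.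

What does the path look like in the calculation? The path has a single stage.

What does the climb cost? What follows is free energy (harmonic, 1 M) at ωB97X-D/def2-TZVP on geometries from B3LYP-D3(BJ)/def2-SVP in the gas phase wherever nothing else is named, with each barrier counted from the separated molecules. The account starts partner by partner: the electronic distortion energy of partner A at B3LYP-D3(BJ)/def2-SVP in the gas phase, 11.8 kcal/mol, is larger than that of partner B, 10.2 kcal/mol. The 11.8 kcal/mol of electronic energy to distort partner A, the 10.2 kcal/mol of electronic energy to distort partner B and the electronic interaction energy of -15.8 kcal/mol between them add up to the barrier of 6.2 kcal/mol in electronic energy above the separated molecules at B3LYP-D3(BJ)/def2-SVP in the gas phase. In free energy the calculation arrives at a barrier in free energy (harmonic, 1 M) above the separated molecules at ωB97X-D/def2-TZVP//B3LYP-D3(BJ)/def2-SVP in the gas phase that comes to 32.3 kcal/mol. The blind forecast of 22.0 kcal/mol for the barrier in free energy (harmonic, 1 M) above the separated molecules at ωB97X-D/def2-TZVP//B3LYP-D3(BJ)/def2-SVP in the gas phase was 10.3 kcal/mol too low.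

Where does the ring end up? The step closes with a reaction energy of -42.7 kcal/mol in free energy (harmonic, 1 M) between the separate, relaxed molecules of the two sides at ωB97X-D/def2-TZVP//B3LYP-D3(BJ)/def2-SVP in the gas phase.

How long are the new bonds at the top of the climb? The optimised structure has C9-C8 at 2.34 Å at the transition state. The forecast of 2.20 Å for C9-C8 was 0.14 Å too short, which counts as a hit. The other new bond stands with O4-C6 at 2.05 Å. The forecast of 2.40 Å for O4-C6 was 0.35 Å too long. For scale, the ring has C9-C8 at 1.52 Å at the product end of the path and O4-C6 at 1.34 Å.

What happens to the charges on the four ring atoms that take part? By bond order is meant the Wiberg bond order in the IAO basis, by charge the IAO charge, at B3LYP-D3(BJ)/def2-SVP. The oxygen of partner A carries -0.80 e on O4 at the reactant end of the path, then -0.68 e on O4 at the transition state. Its carbon carries -0.36 e on C9 at the reactant end of the path, then -0.26 e on C9 at the transition state. On partner B, the trifluoromethyl-bearing carbon carries -0.11 e on C8 at the reactant end of the path, then -0.17 e on C8 at the transition state. The terminal carbon carries -0.11 e on C6 at the reactant end of the path, then -0.06 e on C6 at the transition state.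

How far have the bonds come at the saddle point? The new bonds stand with C9-C8 with a bond order of 0.28 and O4-C6 with a bond order of 0.34. The old framework has C9-S2 with a bond order of 1.38, C8-C6 with a bond order of 2.48 and O4-S2 with a bond order of 1.14. C9-C8 has made 28% of its change in bond order, and O4-C6 has made 29% of its change in bond order. O4-C6 and C9-C8 are about equally far along at the transition state. The two forming bonds have made 28% of their change in bond order on average at the transition state, and the blind forecast that the transition state would be central does not hold: the saddle point is early.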